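Which bonds have to be made and which broken? Read them off the atom labels in this reaction: `COC(=O)C[C:5]#[N+:7][S-:2].CO/[CH:8]=[CH:4]/C>>COC(=O)C[C:5]1=[N:7][S:2][C@@H:4](C)[C@@H:8]1OC`. The step drawn here, read from left to right, is a 1,3-dipolar cycloaddition of a nitrile sulfide to an alkene.

Now take the bonds one at a time. C5-C8 forms, and S2-C4 forms. Does anything break outright? No, each of the other two changes only in order. C5-N7 is a triple bond on the left and drops to a double bond on the right. C8-C4 is a double bond on the left and drops to a single bond.

What are the two molecules? One is the nitrile sulfide. Its C5 is triply bonded to N7, and N7 carries S2. As drawn, N7 bears a formal positive charge and S2 a formal negative charge. Beyond the triple bond, C5 has one substituent: a methylene group that leads on to a methyl ester.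

And the other molecule? It is an alkene with one hydrogen on each of its two carbons. C8 also carries a methoxy group and C4 a methyl group, and these two groups are drawn trans across the double bond.

Which end meets which? C5 meets the methoxy-bearing C8, and S2 meets the methyl-bearing C4.

What do you get? You get a neutral ring of five atoms, with the formal charges on N7 and S2 gone. C4 and C8 are now stereocentres, each drawn with a defined configuration.

Geometries from B3LYP-D3(BJ)/def2-SVP; on them electronic energies in the gas phase, barriers from the separated molecules. Between B3LYP-D3(BJ)/def2-SVP and B3LYP-D3(BJ)/def2-TZVP this step's barrier moves by +3.8 kcal/mol: from 5.3 kcal/mol to 9.1 kcal/mol. Among the 453 steps of its class computed alike the median move is +3.0 kcal/mol; between +2.2 kcal/mol and +4.1 kcal/mol lie eight of ten: this step lies inside that span. Add the class's median to a barrier at B3LYP-D3(BJ)/def2-SVP: in eight of ten or more of these steps the sum lay within 1.1 kcal/mol of the barrier at B3LYP-D3(BJ)/def2-TZVP; on a next step of the class allow for as much. For this step too the sum came within the allowance: 8.3 kcal/mol, 0.8 kcal/mol from its barrier at B3LYP-D3(BJ)/def2-TZVP.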